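Take the alkene and ask what sits on its two reacting carbons: a methyl group on one, a trifluoromethyl group on the other, and one hydrogen on each. Beside it stands the peracid, with a methyl group on its carbonyl carbon and a peroxide unit that ends in a hydrogen. Here is the step as drawn: `C/[CH:2]=[CH:6]/C(F)(F)F.C[C:3](=[O:7])[O:5][OH:1]>>C[C@@H:2]1[C@@H:6](C(F)(F)F)[O:1]1.C[C:3]([OH:7])=[O:5]`. The step drawn here, read from left to right, is an epoxidation of an alkene by a peracid (the Prilezhaev reaction).

Which atom is which? In `C/[CH:2]=[CH:6]/C(F)(F)F` the double bond runs between C2 and C6. C2 carries the methyl group, C6 carries the trifluoromethyl group, and the two groups are drawn trans across that bond. In `C[C:3](=[O:7])[O:5][OH:1]` the carbon C3 carries its methyl group, a double bond to O7 and a single bond to O5. O5 is joined to O1, and O1 carries H1. O1 is therefore the outer oxygen of the peroxide unit, and O7 is the carbonyl oxygen, two bonds away from O5 through C3.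

What has to change? Three bonds form and two break. O1 changes partners: the O1-O5 bond breaks, while C2-O1 and C6-O1 form, both to this one oxygen. H1 changes partners as well: the O1-H1 bond breaks and H1-O7 forms. And what becomes of the remaining bonds? C2-C6 drops to a single bond. In the same step C3-O7 drops to a single bond, and O5-C3 rises to a double bond.

What is new on the right? In `C[C@H:2]1[O:1][C@@H:6]1C(F)(F)F` a three-membered ring of C2, C6 and O1 has appeared, and both ring carbons are drawn as stereocentres. The second product, `C[C:3](=[O:5])[OH:7]`, is acetic acid, with the former H1 now on O7.

In this class two molecules meet at the saddle point; level, geometries and harmonic frequencies: B3LYP-D3(BJ)/def2-SVP; ideal gases, 298.15 K, 1 atm each; barriers count from the separated molecules. From electronic to Gibbs free energy a barrier adds three changes: zero-point energy, thermal enthalpy, and entropy times minus the temperature. The barrier goes from 15.7 kcal/mol in electronic energy to 26.3 kcal/mol in free energy: by +10.6 kcal/mol. The entropy term alone comes to +11.1 kcal/mol: at the saddle point two molecules move as one unit, and free motion has turned into vibration. 177 reactions of the class are counted: their median correction is +10.8 kcal/mol, and four of five run from +10.2 kcal/mol to +11.8 kcal/mol; here it lies inside that range. A margin of 1.0 kcal/mol around the electronic barrier plus 10.8 kcal/mol took in at least four in five of these reactions: keep it for a further reaction. 15.7 kcal/mol plus 10.8 kcal/mol makes 26.5 kcal/mol; computed: 26.3 kcal/mol; the gap, 0.2 kcal/mol, lies inside the margin.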